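`C[C@@:7]12[C@@H](C(F)(F)C(F)(F)F)C[C@@H:4]([CH:3]=[N:9]1)[N:2]=[N:1]2`

Which bonds have to break, and which are made, among C7, N1, N2 and C4? Look at the reaction as drawn: `C[C@@:7]12[C@@H](C(F)(F)C(F)(F)F)C[C@@H:4]([CH:3]=[N:9]1)[N:2]=[N:1]2>>C[C:7]1=[N:9][CH:3]=[CH:4]C[C@@H]1C(F)(F)C(F)(F)F.[N:2]#[N:1]`. The step drawn here, read from left to right, is a retro-Diels-Alder loss of dinitrogen from the bicyclic adduct of an azine and an alkene.

You start from a bicycle with two bridgehead carbons, C7 and C4, and three bridges of two atoms each between them. What are those bridges? One is the pair N1 and N2, joined by a double bond, with N1 on C7 and N2 on C4. Another is the pair C3 and N9, also joined by a double bond, with C3 on C4 and N9 on C7. The remaining bridge is all carbon: a methylene group on C4, and on C7 a ring carbon that bears a hydrogen and a pentafluoroethyl group. What else sits at the reacting atoms? C7 bears a methyl group, while C4 and C3 bear one hydrogen each.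

Now the changes. C7-N1 breaks and N2-C4 breaks, and no new bond joins atoms that were apart. N1 and N2 leave as dinitrogen, `[N:2]#[N:1]`, and N1-N2 rises to a triple bond. What is new in `C[C:7]1=[N:9][CH:3]=[CH:4]C[C@@H]1C(F)(F)C(F)(F)F`? It has a single six-membered ring, in which C7-N9 rises to a double bond, C3-N9 drops to a single bond and C4-C3 rises to a double bond.

Counted from the reactant at its lowest located minimum: electronic energies, gas phase, geometries from B3LYP-D3(BJ)/def2-SVP throughout. At B3LYP-D3(BJ)/def2-SVP this step's barrier is 6.1 kcal/mol, at ωB97M-V/def2-TZVP 9.5 kcal/mol: a move by +3.4 kcal/mol. The 376 steps of its class computed alike show +3.3 kcal/mol in the median for that change, eight of ten between +2.8 kcal/mol and +3.8 kcal/mol: this step lies inside that span. The barrier at ωB97M-V/def2-TZVP of a next step computed alike is estimated by its barrier at B3LYP-D3(BJ)/def2-SVP with the class's median added, give or take 0.5 kcal/mol: in the class itself that held for eight of ten or more of the steps. Left as it stands, this step's 6.1 kcal/mol at B3LYP-D3(BJ)/def2-SVP lies 3.4 kcal/mol from its barrier at ωB97M-V/def2-TZVP; the class's median added gives a sum of 9.4 kcal/mol, 0.1 kcal/mol away: within the allowance. This step is one of the 376 steps counted.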